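`COCc1ccccc1[C:7]1=[CH:5][C:3](=[O:8])[C:6](=[O:1])[O:10]1>>COCc1ccccc1[C:7]([CH:5]=[C:3]=[O:8])=[O:10].[C-:6]#[O+:1]`

`c1ccc([C:7]2=[CH:5][C:3](=[O:8])[C:6](=[O:1])[O:10]2)c(C2OCCO2)c1>>c1ccc([C:7]([CH:5]=[C:3]=[O:8])=[O:10])c(C2OCCO2)c1.[C-:6]#[O+:1]`

Read from left to right, both reactions drawn here are of one class: each is a loss of carbon monoxide from a furan-2,3-dione to an alpha-oxoketene.

The methoxymethyl member and the 1,3-dioxolan-2-yl member share one core: a five-membered ring of four carbons and one oxygen, with two neighbouring carbonyl groups and one carbon-carbon double bond, joined through one ring carbon to a benzene ring. The atom labels run the same way in both. O10 links C6 and C7, C7 is double-bonded to C5, C5 carries a hydrogen and joins C3, C3 holds the carbonyl oxygen O8 and is bonded to C6, and C6 holds the carbonyl oxygen O1.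

In both reactions two bonds break, O10-C6 and C6-C3, and no bond forms between atoms that were apart. O10-C7 rises to a double bond. C5-C7 drops to a single bond, C3-C5 rises to a double bond, and C6-O1 rises to a triple bond.

The one change lies on the benzene ring, on the carbon next to the ring carbon bonded to C7. The methoxymethyl member has a methylene there, joined to a methoxy oxygen. The 1,3-dioxolan-2-yl member has a five-membered ring of three carbons and two oxygens, attached through the carbon between the two oxygens. Either group sits on no reacting atom and next to none: two benzene carbons stand between it and C7.

The products are carbon monoxide, made of C6 and O1, and the alpha-oxoketene, where C7 carries the benzene ring and the ketone oxygen O10, and C5 leads on to the ketene carbon C3 with O8.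

Two barriers that lie 1.0 kcal/mol or less apart count as too close to call; the level and the medium stay the same throughout: B3LYP-D3(BJ)/def2-SVP, in the gas phase; the geometries come from B3LYP-D3(BJ)/def2-SVP for both kinds of energy, the harmonic frequencies from the same level; a barrier means, for both members, the height above the reactant at its lowest located minimum; to get the zero-point-corrected energy, the harmonic vibrations' zero-point energy is added to the electronic energy.

In electronic energy one finds a barrier of 28.6 kcal/mol for the methoxymethyl member and of 29.9 kcal/mol for the 1,3-dioxolan-2-yl member; between the two lies a gap of 1.3 kcal/mol, the methoxymethyl member being the lower.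

The methoxymethyl member comes to a barrier of 25.7 kcal/mol in the zero-point-corrected energy, the 1,3-dioxolan-2-yl member to one of 26.9 kcal/mol; the gap is 1.2 kcal/mol, and the lower barrier is the methoxymethyl member's.

Going from electronic energy to the zero-point-corrected energy, the barrier of the methoxymethyl member moves by -2.9 kcal/mol, that of the 1,3-dioxolan-2-yl member by -3.0 kcal/mol; taken as the 1,3-dioxolan-2-yl member's barrier less the methoxymethyl member's, the gap is +1.3 kcal/mol in electronic energy and +1.2 kcal/mol in the zero-point-corrected energy, a move of 0.1 kcal/mol.

Taking the counted pairs of the class together, 345 pairs of 238 reactions, the same change of the kind of energy moves a barrier by 2.8 kcal/mol in the median and a pair's gap by 0.1 kcal/mol, sizes without sign; eight of ten gaps move by 0.2 kcal/mol or less; counted over the 196 pairs whose gap is called in electronic energy: the same order in the zero-point-corrected energy in 191, the other order in none, too close to call in 5; this pair is one of those counted.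

Should a further pair of this class come up, the estimate of the gap in the zero-point-corrected energy is the gap in electronic energy, to within 0.2 kcal/mol in eight cases of ten; a barrier by itself moves by 2.8 kcal/mol in the median, at least twice as far as a gap (0.1 kcal/mol); how true the harmonic treatment is lies outside these numbers.

With 0.1 kcal/mol, the move of this pair's gap lies within the allowance of 0.2 kcal/mol; the pair's order holds: the methoxymethyl member has the lower barrier in electronic energy and in the zero-point-corrected energy.

How often such an estimate holds was counted on some computed cases of the class; for further cases it may hold less often.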